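`CC[CH:3]=[N+:1]=[N-:7].CN(C)C(=O)C[C:8]#[CH:9]`

Five atoms, C3, N1, N7, C8 and C9, make up the ring in which the bonds change at the saddle point of the step `CC[CH:3]=[N+:1]=[N-:7].CN(C)C(=O)C[C:8]#[CH:9]>>CC[C@H:3]1[N:1]=[N:7][C:8](CC(=O)N(C)C)=[CH:9]1`. The step drawn here, read from left to right, is a 1,3-dipolar cycloaddition of a diazo compound to an alkyne. In `CC[CH:3]=[N+:1]=[N-:7]` the carbon C3 carries an ethyl group and one hydrogen and is double-bonded to N1, which holds the formal positive charge, while the terminal N7 holds the formal negative charge. In `[CH:9]#[C:8]CC(=O)N(C)C` the triple bond joins the terminal C9 to C8, and C8 carries a methylene group linked to the dimethylamide group. The new bonds are C3-C9 and N7-C8, and they join the two molecules at both ends. C3-N1 drops to a single bond, and C9-C8 becomes a double bond as drawn. In the product `CC[C@@H:3]1[CH:9]=[C:8](CC(=O)N(C)C)[N:7]=[N:1]1`, C3 carries the ethyl group and is bonded to N1 and C9, and C8 carries the side chain with the dimethylamide group. The saddle point and the minima on both sides were optimised at B3LYP-D3(BJ)/def2-SVP, and each further level is a single point on those structures. How high is the barrier at the level of the optimisation? How far does that number differ at each single point, and what reaction energy does each level give?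

Energies are given in electronic energy at B3LYP-D3(BJ)/def2-SVP in the gas phase and a barrier is counted from the separated molecules, unless something else is named. Two of the single points change the basis set alone. With B3LYP-D3(BJ)/def2-SVP as the reference, B3LYP-D3(BJ)/6-31G(d)//B3LYP-D3(BJ)/def2-SVP gives a barrier, counted from the separated molecules, that is 1.3 kcal/mol lower, in electronic energy in the gas phase. With B3LYP-D3(BJ)/def2-SVP as the reference, B3LYP-D3(BJ)/def2-TZVP//B3LYP-D3(BJ)/def2-SVP gives a barrier, counted from the separated molecules, that is 2.6 kcal/mol higher, in electronic energy in the gas phase. The remaining single point changes the functional alone. With B3LYP-D3(BJ)/def2-SVP as the reference, PBE0-D3(BJ)/def2-SVP//B3LYP-D3(BJ)/def2-SVP moves the barrier, counted from the separated molecules, by no more than 0.6 kcal/mol, in electronic energy in the gas phase: the two values count as about the same. Next come the barriers themselves, in the same order of levels. With the saddle point and the minima on both sides kept as optimised at B3LYP-D3(BJ)/def2-SVP, the barrier in electronic energy above the separated molecules in the gas phase comes to 10.3 kcal/mol at B3LYP-D3(BJ)/def2-SVP, 9.0 kcal/mol at B3LYP-D3(BJ)/6-31G(d), 12.9 kcal/mol at B3LYP-D3(BJ)/def2-TZVP and 9.7 kcal/mol at PBE0-D3(BJ)/def2-SVP.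

Now the two sides of the step. The optimisation level assigns them a -59.1 kcal/mol reaction energy at B3LYP-D3(BJ)/def2-SVP in the gas phase, in electronic energy, between the separate, relaxed molecules of the two sides. The first of the single points returns a -62.4 kcal/mol reaction energy at B3LYP-D3(BJ)/6-31G(d)//B3LYP-D3(BJ)/def2-SVP in the gas phase, in electronic energy, between the separate, relaxed molecules of the two sides. The second returns a -53.1 kcal/mol reaction energy at B3LYP-D3(BJ)/def2-TZVP//B3LYP-D3(BJ)/def2-SVP in the gas phase, in electronic energy, between the separate, relaxed molecules of the two sides. The third returns a -67.7 kcal/mol reaction energy at PBE0-D3(BJ)/def2-SVP//B3LYP-D3(BJ)/def2-SVP in the gas phase, in electronic energy, between the separate, relaxed molecules of the two sides.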